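Read the two reactants as drawn, `CO[C:5]1=[N:6][C@H:8](C2OCCO2)[CH2:9]1` and `CO[C:5]1=[N:6][C@H:8](c2ccccc2)[CH2:9]1`, before asking anything of a calculation. Each has a four-membered ring with one double bond, and a methoxy group stands on that double bond. C5 carries the methoxy group, N6 is doubly bonded to C5, C9 is the methylene of the ring, and C8 carries the one group that differs between the two drawings. The ring opens to `[CH2:9]=[C:5](/[N:6]=[CH:8]/C1OCCO1)OC` and `[CH2:9]=[C:5](/[N:6]=[CH:8]/c1ccccc1)OC`. C9-C8 breaks. C9-C5 rises to a double bond, N6-C8 rises to a double bond, and C5-N6 drops to a single bond. The varied group sits directly on C8, at one end of the bond that breaks.

The drawing leaves several things open. Does a change on C8 reach the barrier at all, and how far? What happens at C8 at each transition state? Where does each step end?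

Before any number, the terms: what follows is electronic energy at ωB97M-V/def2-TZVP on geometries from B3LYP-D3(BJ)/def2-SVP in the gas phase wherever nothing else is named, with each barrier counted from the reactant at its lowest located minimum. The sceptic's opening demand is the barrier itself, member against member. In the calculation, going from the 1,3-dioxolan-2-yl member to the phenyl member lowers the barrier in electronic energy above the reactant at its lowest located minimum at ωB97M-V/def2-TZVP//B3LYP-D3(BJ)/def2-SVP in the gas phase by 7.9 kcal/mol, from 41.4 kcal/mol to 33.5 kcal/mol.

A pair of barriers leaves the transition states unseen. What has to be known next is what the reacting atoms are doing there. For such questions, the bond orders are of Wiberg's kind, in the IAO basis and the charges are IAO charges, at B3LYP-D3(BJ)/def2-SVP. The group sits on C8, and the bond to ask about is C9-C8: how long is it at each transition state, and what charge stands on its two ends? The two members are about the same in the C9-C8 distance, the charge on C9 and the charge on C8, all at the transition state.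

The position of the saddle point along the path still needs checking. Does it stand nearer one end of the reaction in either member? The transition state is central in both members.

That leaves the end of the path. Each product is an open chain with the varied group on C8, now doubly bonded to N6. How does that chain lie against its ring in each member? The reaction energy in electronic energy between the separate, relaxed molecules of the two sides at ωB97M-V/def2-TZVP//B3LYP-D3(BJ)/def2-SVP in the gas phase for the phenyl member, 1.0 kcal/mol, is lower than that for the 1,3-dioxolan-2-yl member, 9.1 kcal/mol.

Does the contrast in barriers hang on the method used for the energies, or does it appear also with the method that made the geometries? The barrier in electronic energy above the reactant at its lowest located minimum at B3LYP-D3(BJ)/def2-SVP in the gas phase for the 1,3-dioxolan-2-yl member, 38.1 kcal/mol, is higher than that for the phenyl member, 28.4 kcal/mol.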